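`COC(=O)c1ccc([C:3]2=[C:6](Cl)[CH2:5][O:7][C:1](=O)[CH2:2]2)cc1>>COC(=O)c1ccc([C:3]([C:6](Cl)=[CH2:5])=[CH2:2])cc1.O=[C:1]=[O:7]`

`CO[C:3]1=[C:6](Cl)[CH2:5][O:7][C:1](=O)[CH2:2]1>>CO[C:3]([C:6](Cl)=[CH2:5])=[CH2:2].O=[C:1]=[O:7]`

The pair shown is made of two reactions of a single class: from left to right as drawn, a retro-hetero-Diels-Alder loss of carbon dioxide from a 3,6-dihydro-2-pyranone to a diene each time.

The single change between the two structures is the group on C3: a phenyl ring carrying a methyl ester at its para position in the 4-(methoxycarbonyl)phenyl member, a methoxy group in the methoxy member. On the left-hand side of each reaction stands one molecule, a six-membered ring of C1, C2, C3, C6, C5 and O7, with a carbonyl oxygen on C1 and chlorine on C6. On the right-hand side stand two molecules: carbon dioxide, made of C1, O7 and the carbonyl oxygen, and an open-chain diene running C2, C3, C6, C5.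

For both members, two bonds are gone on the right-hand side: C2-C1 breaks and C5-O7 breaks. C2-C3 rises to a double bond, C6-C5 rises to a double bond and O7-C1 rises to a double bond, while C3-C6 drops to a single bond.

The changed group stands on C3, an atom whose bonds change, on both sides of the arrow. On the left-hand side, C3 is a ring carbon with a double bond to C6; on the right-hand side, it is an inner carbon of the diene with a double bond to C2. In the 4-(methoxycarbonyl)phenyl member, a carbon of the phenyl ring is bonded to C3, and the ester group stands further off, across that ring. In the methoxy member, the oxygen of the group is bonded to C3, with its methyl carbon one atom further off.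

The four numbers rest on the structures optimised at B3LYP-D3(BJ)/def2-SVP; which member has the lower, that is the more negative, reaction energy is said only for differences above 1.0 kcal/mol; right-hand side less left-hand side, taken between the separate, relaxed molecules of the two sides: that is either member's reaction energy; only the level changes; the reaction energies stay electronic and in the gas phase. Taken at B3LYP-D3(BJ)/def2-SVP, the reaction energy is 3.0 kcal/mol in the 4-(methoxycarbonyl)phenyl member's case and -1.4 kcal/mol in the methoxy member's; the methoxy member's reaction energy is the lower of the two, by 4.4 kcal/mol. The reaction energies at B3LYP-D3(BJ)/def2-TZVP are -3.7 kcal/mol (the 4-(methoxycarbonyl)phenyl member) and -7.8 kcal/mol (the methoxy member): the methoxy member is lower in reaction energy by 4.1 kcal/mol. The difference, the methoxy member's reaction energy less the 4-(methoxycarbonyl)phenyl member's, is itself a reaction energy: that of a formal exchange, the methoxy member's reaction run forwards and the 4-(methoxycarbonyl)phenyl member's run backwards. The shifts from B3LYP-D3(BJ)/def2-SVP to B3LYP-D3(BJ)/def2-TZVP are -6.7 kcal/mol (the 4-(methoxycarbonyl)phenyl member) and -6.4 kcal/mol (the methoxy member); the difference was -4.4 kcal/mol and becomes -4.1 kcal/mol: a change of 0.3 kcal/mol. For 387 pairs from 306 reactions of the class, one reaction energy shifts by 6.6 kcal/mol and a pair's difference by 0.3 kcal/mol (median sizes); in eight pairs out of ten the difference changes by 0.8 kcal/mol at most; for the 285 pairs that can be ranked at B3LYP-D3(BJ)/def2-SVP, the ranking at B3LYP-D3(BJ)/def2-TZVP is the same in 259, reversed in none and too close to call in 26; this pair was itself counted. If a further pair from the class is to be judged, take the difference as it stands at B3LYP-D3(BJ)/def2-SVP and use that value at B3LYP-D3(BJ)/def2-TZVP: eight pairs out of ten stay within 0.8 kcal/mol; of the 285 ranked pairs the ranking survives in 259; single reaction energies are shifted at least twice as much, 6.6 kcal/mol against 0.3 kcal/mol in the median; whether either level is right in itself, these counts do not say. Carried over unchanged, this pair's difference would be off by 0.3 kcal/mol, within the 0.8 kcal/mol allowed; at B3LYP-D3(BJ)/def2-SVP as at B3LYP-D3(BJ)/def2-TZVP, the lower reaction energy belongs to the methoxy member.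

How often such an estimate holds was counted on some computed cases of the class; for further cases it may hold less often.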